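Which groups sit at the reacting atoms? The step as drawn is `Cl/[C:5]([CH3:2])=[CH:3]/[CH:1]=[CH:7]/c1ccccc1>>Cl[C:5](=[CH2:2])/[CH:3]=[CH:1]\[CH2:7]c1ccccc1`. C2 is a methyl carbon bonded to C5, and C5 also bears the chlorine. C7 stands at the other end of the chain and bears the phenyl ring. C3 and C1 lie between C5 and C7, each with one hydrogen.

As drawn, from left to right, this step is a [1,5]-sigmatropic hydrogen shift.

Which bonds must change? H2-C2 breaks and H2-C7 forms. C2-C5 rises to a double bond, and C3-C1 rises to a double bond. C5-C3 drops to a single bond, and C1-C7 drops to a single bond.

What should the climb cost? The forecaster reasoned that a strong carbon-hydrogen bond would be partly broken at the saddle point. It reasoned that the shift needed a folded chain and that the lowest reactant minimum was the extended one. The forecaster expected a conformational cost inside the barrier as counted. The phenyl group on C7 was thought to help slightly, because the receiving carbon should tolerate partial radical character at a benzylic position. The forecaster judged the chlorine on C5 a spectator.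

And the product? The forecaster expected an uphill step. It reasoned that the reactant was one conjugated chain running from the phenyl ring through both double bonds. It thought that the saturated C7 would cut the ring off in the product. The forecaster argued that a terminal methylene and a cis C3-C1 double bond would each cost stability. It expected these costs to outweigh the slight gain from chlorine beside a terminal double bond.

Before any energy can answer these questions, its terms must be fixed: the level is ωB97M-V/def2-TZVP//B3LYP-D3(BJ)/def2-SVP in the gas phase, the energies are given in electronic energy and a barrier is counted from the reactant at its lowest located minimum, unless something else is named. How high is the saddle point, then? The calculation finds a 41.2 kcal/mol barrier in electronic energy above the reactant at its lowest located minimum at ωB97M-V/def2-TZVP//B3LYP-D3(BJ)/def2-SVP in the gas phase. The blind forecast of 37.0 kcal/mol for the barrier in electronic energy above the reactant at its lowest located minimum at ωB97M-V/def2-TZVP//B3LYP-D3(BJ)/def2-SVP in the gas phase lies 4.2 kcal/mol under the calculated value.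

Does the count depend on where it starts? With the second zero that the path offers, the calculation has a 38.3 kcal/mol barrier in electronic energy above the minimum at the reactant end of the path at ωB97M-V/def2-TZVP//B3LYP-D3(BJ)/def2-SVP in the gas phase.

What happens when the structures stay fixed and the method changes? One set of structures, the saddle point and the minima on both sides as optimised at B3LYP-D3(BJ)/def2-SVP, gives a barrier in electronic energy above the reactant at its lowest located minimum in the gas phase of 39.4 kcal/mol at B3LYP-D3(BJ)/def2-SVP, 42.2 kcal/mol at B3LYP/6-31G(d), 40.5 kcal/mol at B3LYP-D3(BJ)/6-31G(d), 41.5 kcal/mol at M06-2X/6-31G(d) and 41.2 kcal/mol at ωB97M-V/def2-TZVP. How far does each stand from the geometry's own level? From B3LYP-D3(BJ)/def2-SVP to B3LYP/6-31G(d)//B3LYP-D3(BJ)/def2-SVP the barrier, counted from the reactant at its lowest located minimum, rises by 2.8 kcal/mol; both barriers are in electronic energy in the gas phase. Next, from B3LYP-D3(BJ)/def2-SVP to B3LYP-D3(BJ)/6-31G(d)//B3LYP-D3(BJ)/def2-SVP the barrier, counted from the reactant at its lowest located minimum, rises by 1.1 kcal/mol; both barriers are in electronic energy in the gas phase. And from B3LYP-D3(BJ)/def2-SVP to M06-2X/6-31G(d)//B3LYP-D3(BJ)/def2-SVP the barrier, counted from the reactant at its lowest located minimum, rises by 2.1 kcal/mol; both barriers are in electronic energy in the gas phase.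

Can a surrounding continuum move the barrier? The barrier, counted from the reactant at its lowest located minimum, moves by 0.5 kcal/mol on the way from the gas phase into a conductor-like polarizable continuum model of acetonitrile, at B3LYP-D3(BJ)/def2-SVP, in electronic energy: the two values count as about the same. The barrier, counted from the reactant at its lowest located minimum, moves by 0.6 kcal/mol on the way from the gas phase into the SMD (solvation model based on density) continuum model of acetonitrile, at B3LYP-D3(BJ)/def2-SVP, in electronic energy: the two values count as about the same. A second medium gets the same test. The barrier, counted from the reactant at its lowest located minimum, moves by 0.3 kcal/mol on the way from the gas phase into a conductor-like polarizable continuum model of toluene, at B3LYP-D3(BJ)/def2-SVP, in electronic energy: the two values count as about the same. The barrier, counted from the reactant at its lowest located minimum, moves by 0.4 kcal/mol on the way from the gas phase into the SMD (solvation model based on density) continuum model of toluene, at B3LYP-D3(BJ)/def2-SVP, in electronic energy: the two values count as about the same.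

Where does the step lead? The path closes with a reaction energy that comes to 5.2 kcal/mol in electronic energy between the minima at the two ends of the path at ωB97M-V/def2-TZVP//B3LYP-D3(BJ)/def2-SVP in the gas phase. Beside it stands a reaction energy that comes to 7.7 kcal/mol in electronic energy between the minima at the two ends of the path at B3LYP-D3(BJ)/def2-SVP in the gas phase. The other zero gives a reaction energy that comes to 9.1 kcal/mol in electronic energy between the reactant and the product, each at its lowest located minimum at ωB97M-V/def2-TZVP//B3LYP-D3(BJ)/def2-SVP in the gas phase. The blind forecast of 7.0 kcal/mol for the reaction energy in electronic energy between the reactant and the product, each at its lowest located minimum at ωB97M-V/def2-TZVP//B3LYP-D3(BJ)/def2-SVP in the gas phase lies 2.1 kcal/mol under the calculated value.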